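`C[C:2](C)=[S+:6][O-:5].N#Cc1cccc([C:1]#[CH:3])c1`

The bonds of this step change in a ring of five atoms: C2, S6 and O5 of one molecule, C1 and C3 of the other. The reaction as drawn is `C[C:2](C)=[S+:6][O-:5].N#Cc1cccc([C:1]#[CH:3])c1>>C[C:2]1(C)[S:6][O:5][C:1](c2cccc(C#N)c2)=[CH:3]1`. The step drawn here, read from left to right, is a 1,3-dipolar cycloaddition of a sulfine (a thiocarbonyl oxide) to an alkyne. In `C[C:2](C)=[S+:6][O-:5]`, C2 carries two methyl groups and a double bond to S6; S6 bears a formal positive charge, and O5, bonded to S6 alone, bears a formal negative charge. In `[CH:3]#[C:1]c1cccc(C#N)c1`, a triple bond joins C1 and C3. C3 is the terminal carbon with its hydrogen, and C1 carries the benzene ring, whose cyano group stands in the meta position.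

Two new bonds are drawn: C2-C3, which joins C2 to the terminal carbon, and O5-C1, which joins the oxygen to the carbon bearing the benzene ring. C2-S6 drops to a single bond, and the triple bond C3-C1 becomes a double bond. The drawn product `CC1(C)C=C(c2cccc(C#N)c2)OS1` is a five-membered ring without formal charges. Sulfur and oxygen are neighbours in it, the ring carbon bonded to sulfur bears the two methyl groups, and the ring carbon bonded to oxygen bears the benzene ring and a double bond to the ring carbon with the hydrogen.

Three questions are open. Where on the path does the transition state lie? How high is the barrier? And do C2-C3 and O5-C1 change together or one after the other?

What follows is electronic energy at B3LYP-D3(BJ)/def2-SVP in the gas phase wherever nothing else is named, with each barrier counted from the complex of the two partners. Bond orders are Wiberg bond orders in the IAO basis. The distances to look at are those between C2 and C3 on one side of the ring and between O5 and C1 on the other. At 3% of the stretch of the path in which the bonds change the electronic energy at B3LYP-D3(BJ)/def2-SVP in the gas phase is 14.1 kcal/mol above the complex of the two partners, with C2-C3 at 2.51 Å (bond order 0.08), O5-C1 at 2.67 Å (0.04).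

Next to look at is the saddle point. The transition state lies at 30% of the stretch of the path in which the bonds change, and judged by how far the bond changes have come, the transition state is early. Its computed heights are a 21.8 kcal/mol barrier in electronic energy above the complex of the two partners at B3LYP-D3(BJ)/def2-SVP in the gas phase and a 29.0 kcal/mol barrier in electronic energy above the complex of the two partners at ωB97M-V/def2-TZVP//B3LYP-D3(BJ)/def2-SVP in the gas phase.

The open question on the sequence concerns the two new bonds, and the measure for each is the place on the path where it has gone through its change. C2-C3 reaches half of its change at 34% of the stretch of the path in which the bonds change, and O5-C1 reaches half of its change at 65% of that stretch. Along the path O5-C1 lags behind C2-C3. The path runs in one stage.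

The same two distances come into view once more at the close of the stretch. At 99% of the stretch of the path in which the bonds change the electronic energy at B3LYP-D3(BJ)/def2-SVP in the gas phase is 32.7 kcal/mol below the complex of the two partners, with C2-C3 at 1.54 Å (bond order 0.98), O5-C1 at 1.45 Å (0.97). The point at 99% of that stretch is not the path's end: its energy stands 18.6 kcal/mol above the minimum at the product end of the path. The step carries a -51.3 kcal/mol reaction energy in electronic energy between the minima at the two ends of the path at B3LYP-D3(BJ)/def2-SVP in the gas phase. A basis as small as def2-SVP describes oxidised sulfur poorly. With the geometries unchanged, a better level, ωB97M-V/def2-TZVP, gives this step a reaction energy of -43.2 kcal/mol.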